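Here is what we have on the board this morning: `c1cc[n:2]cc1.C1CC[CH:4]([Br:7])C1>>c1cc[n+:2]([CH:4]2CCCC2)cc1.[Br-:7]`.

The forecaster thought of two neutral closed-shell molecules that must become an ion pair along the way. The step drawn here, read from left to right, is a Menshutkin-type alkylation of an azine at nitrogen by an alkyl halide. Partner A is `c1cc[n:2]cc1`, which bears N2, and partner B is `[Br:7][CH:4]1CCCC1`, which bears C4 and Br7. Partner A is a six-membered ring holding one nitrogen; partner B is a five-membered carbon ring bearing one bromine. In this step N2-C4 forms and C4-Br7 breaks.

Let us walk through the reasoning from the structures. The forecaster judged the ring nitrogen a decent nucleophile but not a strong one. It thought bromide a good leaving group, and it expected the bond breaking to be no great difficulty. The forecaster reasoned that the five-membered ring would tolerate a flattened carbon reasonably well. The two methylene neighbours of C4 should still stand somewhat in the way of the incoming nitrogen. The forecaster reasoned that the polar medium would stabilise the developing charges. From these points the forecaster inferred a figure for the barrier. For the geometry, the forecaster expected C4-Br7 to be stretched appreciably beyond a normal length. N2-C4 should still be long at that point. The forecaster reasoned that ions on the right and a step uphill in electronic energy would put the transition state past the midpoint. It concluded that the transition state would be late.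

Now we turn to the calculation, and we start with the frontier orbitals of the two partners. For partner A we have the HOMO of partner A at -7.4 eV at B3LYP-D3(BJ)/ma-def2-SVP (with p functions on hydrogen) and the LUMO of partner A at -1.2 eV at B3LYP-D3(BJ)/ma-def2-SVP (with p functions on hydrogen). For partner B we have the HOMO of partner B at -7.7 eV at B3LYP-D3(BJ)/ma-def2-SVP (with p functions on hydrogen) and the LUMO of partner B at -0.6 eV at B3LYP-D3(BJ)/ma-def2-SVP (with p functions on hydrogen). The gap from the HOMO of partner A to the LUMO of partner B at B3LYP-D3(BJ)/ma-def2-SVP (with p functions on hydrogen), 6.8 eV, is larger than the gap from the HOMO of partner B to the LUMO of partner A at B3LYP-D3(BJ)/ma-def2-SVP (with p functions on hydrogen), 6.5 eV.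

What does the transition state look like? The structure has a single imaginary frequency of 292i cm-1 and an angle N2-C4-Br7 of 155° at the transition state. For the bond to bromine we begin with C4-Br7 measuring 2.03 Å at the reactant end of the path. The optimised transition state has C4-Br7 measuring 2.67 Å at the transition state. The forecast of 2.52 Å for C4-Br7 was 0.15 Å too short, which counts as a hit.

On the nitrogen side, the path ends with N2-C4 measuring 1.50 Å at the product end of the path. At the saddle we read N2-C4 measuring 2.44 Å at the transition state. The forecast of 2.10 Å for N2-C4 was 0.34 Å too short.

How high does this structure stand? Unless something else is named, an energy here is an electronic energy at ωB97M-V/def2-TZVP on geometries from B3LYP-D3(BJ)/ma-def2-SVP (with p functions on hydrogen) in a conductor-like polarizable continuum model of acetonitrile, and a barrier is counted from the separated molecules; the geometries were optimised in that medium too. The calculation gives a 16.2 kcal/mol barrier in electronic energy above the separated molecules at ωB97M-V/def2-TZVP//B3LYP-D3(BJ)/ma-def2-SVP (with p functions on hydrogen) in a conductor-like polarizable continuum model of acetonitrile. The blind forecast of 24.0 kcal/mol for the barrier in electronic energy above the separated molecules at ωB97M-V/def2-TZVP//B3LYP-D3(BJ)/ma-def2-SVP (with p functions on hydrogen) in a conductor-like polarizable continuum model of acetonitrile was 7.8 kcal/mol too high.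

One more question remains for us: where on the path does this structure stand? By bond order is meant the Wiberg bond order in the IAO basis, by charge the IAO charge, at B3LYP-D3(BJ)/ma-def2-SVP (with p functions on hydrogen). On Br7 we find a charge of -0.19 e on Br7 at the reactant end of the path, then a charge of -0.71 e on Br7 at the transition state. On N2 we find a charge of -0.33 e on N2 at the reactant end of the path, then a charge of -0.24 e on N2 at the transition state. Between the partners, partner A has given up 0.16 e of charge at the transition state, and partner B has taken up 0.16 e of charge at the transition state. The two bonds themselves show an N2-C4 bond order of 0.19 at the transition state and a C4-Br7 bond order of 0.39. N2-C4 has made 21% of its change in bond order, and C4-Br7 has made 58% of its change in bond order. On average the two forming and breaking bonds stand at 39% of their change in bond order. The blind forecast that the transition state would be late does not hold: this is an early transition state.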